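Start with what sits on the reacting atoms, and keep the drawing in front of you: `n1(c2c(nc1-c1cccnc1)ccc[c:4]2[F:6])C1CC1.c1ccccc1[S-:1]>>[F-:6].C1C(n2c3c(nc2-c2cccnc2)ccc[c:4]3[S:1]c2ccccc2)C1`. On the left, F6 sits on C4, a ring carbon of the substrate. One neighbour of C4 is a ring-fusion carbon that bears the nitrogen with the cyclopropyl group, and the other neighbour bears hydrogen. In the thiophenolate, S1 sits on a phenyl ring and carries the formal negative charge. On the right, S1 sits on C4 and F6 stands alone as fluoride. Which bonds have to change? C4-S1 forms and F6-C4 breaks. The change drawn is an attack by an anionic nucleophile on an aromatic carbon that bears a halogen.

What would you predict from these structures alone? The forecaster reasoned that the ring was poorly activated for this attack, since it saw no nitro or cyano group ortho or para to C4. The forecaster judged the thiophenolate a stabilised anion and a weak nucleophile, though the latter is mistaken as a general claim, since thiophenolate is a strong nucleophile in solution. The forecaster thought fluoride a poor leaving group and the carbon-fluorine bond strong, and it expected a late saddle point. At that saddle point S1 should be largely bonded to C4, and F6-C4 should be clearly stretched short of breaking. The forecaster argued that the entropy lost on joining two species would cancel much of the ion-dipole attraction in the barrier.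

Now, how far apart are the reacting atoms at the saddle point? The optimised structure shows C4-S1 of length 2.13 Å and F6-C4 at 1.43 Å at the saddle point. Two lengths belong beside these: F6-C4 measuring 1.34 Å in the path's first minimum and C4-S1 measuring 1.78 Å at the end of the path. For the forming bond, the blind forecast of 2.05 Å for C4-S1 at the transition state proved 0.08 Å too short. The forecast of 1.70 Å for F6-C4 ended up 0.27 Å too long.

GFN2-xTB supplied both the charges and the Wiberg bond orders. How far has each bond changed, then? You find a bond order of 0.50 for C4-S1 at the saddle and a bond order of 0.86 for F6-C4. And which molecule gives electrons? The thiophenolate has given up charge at the transition state, and the substrate has taken up charge at the saddle point.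

How high is the climb to this saddle point? You need to know where the energies come from.

The origin of both geometries and energies is OrbMol v2, which is a neural network potential.

Throughout, barriers count from the isolated molecules, as gas-phase free energy (low modes treated after Grimme, at 298 K and 1 atm), where nothing else is named. This step carries a 23.5 kcal/mol barrier. The blind guess of 27.0 kcal/mol for the barrier ended up 3.5 kcal/mol too high. And what about the products, with the fluoride gone? The calculation assigns the step a reaction energy of 22.5 kcal/mol between the isolated, relaxed molecules of both sides. The path was traced from a single starting conformer. The potential aims to copy ωB97M-V in def2-TZVPD. To match DFT on steps of this kind, the energy of the saddle point was lowered by three tenths of a kcal/mol.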